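`O=[C:4]([CH:5]=[N+:6]=[N-:7])[CH2:9]C1OCCO1>>[N:7]#[N:6].O=[C:4]=[CH:5][CH2:9]C1OCCO1`

`O=[C:4]([CH:5]=[N+:6]=[N-:7])[CH2:9]Oc1ccccc1>>[N:7]#[N:6].O=[C:4]=[CH:5][CH2:9]Oc1ccccc1`

Read from left to right, both reactions drawn here are of one class: each is a Wolff rearrangement.

The single change between the two structures is the group on C9: the 1,3-dioxolan-2-yl member carries a 1,3-dioxolan-2-yl group there, and the phenoxy member carries a phenoxy group. The 1,3-dioxolan-2-yl group is a saturated five-membered ring of three carbons and two oxygens, attached through the carbon that stands between the two oxygens. The phenoxy group is a benzene ring attached through an oxygen atom, and that oxygen is the atom bonded to C9 in the phenoxy member. The rest of the drawing is common to both reactants: each is a diazo ketone, in which the carbonyl carbon C4 is bonded to the methylene carbon C9 and to the diazo carbon C5, and C5 bears the chain of N6 and N7. In both reactions, C5-N6 breaks, C9-C4 breaks and C9-C5 forms, moving C9 from C4 to C5. The changed group therefore stands directly on C9, an atom that both gains and loses a bond. The products of each reaction are dinitrogen, made up of N6 and N7, whose bond rises from double to triple, and a ketene, in which C4-C5 rises to a double bond, C4 keeps its oxygen and C5 bears C9 with its group.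

Either member's barrier starts from the reactant at its lowest located minimum; at 1.0 kcal/mol or less a gap counts as too close to call; no structure is optimised anew in the solvent model: the geometries are the gas-phase ones; all barriers here are electronic energies from one level, B3LYP-D3(BJ)/def2-SVP.

The barriers in the gas phase are 44.4 kcal/mol for the 1,3-dioxolan-2-yl member and 47.3 kcal/mol for the phenoxy member, a gap of 2.9 kcal/mol with the 1,3-dioxolan-2-yl member as the lower.

For the 1,3-dioxolan-2-yl member the barrier in a conductor-like polarizable continuum model of acetonitrile is 44.0 kcal/mol, for the phenoxy member it is 47.1 kcal/mol; the gap is 3.1 kcal/mol, and the lower barrier is the 1,3-dioxolan-2-yl member's.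

With the change of medium the 1,3-dioxolan-2-yl member's barrier moves by -0.4 kcal/mol and the phenoxy member's by -0.2 kcal/mol: the gap (the phenoxy member's barrier less the 1,3-dioxolan-2-yl member's) goes from +2.9 kcal/mol to +3.1 kcal/mol and so moves by 0.2 kcal/mol.

Across 65 counted pairs of 69 reactions in this class, the sizes of the moves have these medians: 0.5 kcal/mol for a barrier, 0.3 kcal/mol for a gap; for eight of ten gaps the move is 0.7 kcal/mol or less; of the 24 pairs with a called gap in the gas phase the order is the same in the conductor-like model of acetonitrile for 19, the other way round for none and too close to call for 5; this pair is one of those counted.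

Where a further pair of the class comes in, the gap in the conductor-like model of acetonitrile is estimated as the gap in the gas phase, plus or minus 0.7 kcal/mol in eight cases of ten; the barriers themselves move somewhat further: 0.5 kcal/mol in the median against 0.3 kcal/mol, less than twice as far; these numbers leave aside how near the continuum model comes to the truth.

Worked on this pair: a move of 0.2 kcal/mol, within the allowance of 0.7 kcal/mol; the pair's order holds: the 1,3-dioxolan-2-yl member has the lower barrier in the gas phase and in the conductor-like model of acetonitrile.

How often such an estimate holds was counted on some computed cases of the class; for further cases it may hold less often.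

With the geometries unchanged, a better level, ωB97M-V/def2-TZVP, gives gas-phase barriers of 32.4 kcal/mol for the 1,3-dioxolan-2-yl member and 39.7 kcal/mol for the phenoxy member.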